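The forecaster could see the drawn structures and the bonds that change, and it could see no number from the calculation. The reaction as drawn is `n1c(-c2cc(Cl)[c:4]([cH:1][cH:9]2)OC(C)C)onc1-c1c2[nH]cc(CCC(N)=O)c2ccc1.F[C:3](F)F>>[nH]1cc(CCC(=O)N)c2c1c(-c1nc(on1)C1[CH:9][C@@H:1]([C:3](F)(F)F)[C:4](OC(C)C)=C(C=1)Cl)ccc2`. The substrate carries on its six-membered ring an isopropoxy group at C4, a chlorine on the neighbouring carbon, and, on the carbon next to C9, an oxadiazole ring that links to an indole with an amide side chain. C1 and C9 each carry a hydrogen. In the product, C1 bears the trifluoromethyl group as well as its hydrogen, and the radical centre is drawn on C9. C1-C3 forms, and C1-C9 and C4-C1 each drop to a single bond. The change drawn is an addition of a small carbon radical to a carbon of a six-membered aromatic ring.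

The forecaster reasoned that oxygen on C4 would raise the electron density at C1 and favour attack there by an electron-poor radical. It reasoned that the electronic barrier should be very small. The forecaster argued that two molecules becoming one would lose translational and rotational entropy. It concluded that the free energy barrier would be almost entirely entropic in origin. The forecaster pictured an early transition state with only slight puckering at C1. It expected the forming C1-C3 bond to stay long, well beyond a normal single bond.

Two quantities now stand open: the height of the barrier and the length of C1-C3 in the transition state. Gas-phase free energy (1 atm, 298 K, low modes treated after Grimme) is meant, measured from the isolated molecules. OrbMol v2 (a neural network potential) yielded both geometries and energies. The step as a whole comes to a reaction energy of -8.0 kcal/mol between the isolated, relaxed molecules of both sides. How high is the barrier itself? The calculation arrives at a barrier of 15.2 kcal/mol. The blind forecast of 10.5 kcal/mol for the barrier proved 4.7 kcal/mol too low. The path began from one initial conformer.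

Two ring bonds meet at C1, and the reactant has C1-C9 measuring 1.38 Å in the path's first minimum and C4-C1 measuring 1.40 Å in the path's first minimum. The same pair then appears as C1-C9 measuring 1.41 Å at the saddle and C4-C1 measuring 1.42 Å in the transition state. The product side of this pair has C1-C9 of length 1.50 Å at the path's product end and C4-C1 measuring 1.51 Å at the product end. Beside them the new bond stands at C1-C3 measuring 1.54 Å in the path's last minimum. The remaining distance is C1-C3 measuring 2.17 Å in the transition state. The guess of 2.31 Å for C1-C3 turned out 0.14 Å too long. The potential approximates ωB97M-V/def2-TZVPD. To match DFT on similar steps, the energy of the separated reactants was raised by four tenths of a kcal/mol.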